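`C/C=[C:9](C)/[C:8](=[CH:7]/N)[NH2:3]`

Start with what sits where, and you find an amino group at each end of a carbon-carbon double bond: N3 on C8, and an unlabelled nitrogen on C7, which also bears one hydrogen. The remaining substituent on C8 is C9, an alkene carbon that bears a methyl group and is double-bonded to a carbon carrying one hydrogen and another methyl group. The reaction as drawn is `C/C=[C:9](C)/[C:8](=[CH:7]/N)[NH2:3]>>C/C=[C:9](\C)[CH:7](N)[C-:8]=[NH2+:3]`. Its class: steps of two public data sets, computed anew, in which bonds between the same elements form, break and change their order in the same pattern.

What is the reactant, then? It is an open-chain diene with two amino groups and no ring. C8 and C7 share one of its double bonds, C9 and its unlabelled neighbour share the other, and C8-C9 joins the two. How many molecules take part? One goes in and one comes out, with the same atoms in both.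

Which bonds change? One forms, one breaks and two change their order. C8-C9 breaks and C9-C7 forms in the same step, C8-C7 drops to a single bond, and C8-N3 rises to a double bond. Does any hydrogen change place? None does: N3 keeps its two hydrogens and C7 keeps its one. At the saddle point, C7, C8 and C9 form a ring of three atoms, and C8-N3 lies outside that ring.

What is new in the product? C7 now bears C9 beside its hydrogen, its amino group and C8. C8 has two neighbours, C7 and N3, and is drawn with a formal negative charge, while N3 is drawn with a formal positive charge.

The geometries come from B3LYP-D3(BJ)/def2-SVP; the barriers, electronic energies in the gas phase, count from the minimum at the reactant end of the path. Between M06-2X/def2-TZVP and ωB97M-V/def2-TZVP this step's barrier moves by 0.0 kcal/mol: from 61.0 kcal/mol to 61.0 kcal/mol. For that change the class's median is -0.3 kcal/mol over 116 steps computed alike; eight of ten lie between -1.1 kcal/mol and +0.6 kcal/mol; this step lies inside that span. The class's median move, -0.3 kcal/mol, is small: what counts on a next step of this class computed alike is the allowance: the barrier at M06-2X/def2-TZVP with the median added came within 0.9 kcal/mol of the barrier at ωB97M-V/def2-TZVP in eight of ten or more of these steps. For this step the sum is 60.7 kcal/mol and the barrier at ωB97M-V/def2-TZVP 61.0 kcal/mol: 0.3 kcal/mol apart, within the allowance; with nothing added the two barriers lie 0.0 kcal/mol apart; this step is one of the 116 steps counted.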